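Notes to self on this step, starting from the drawing: `c1ccc(C/[C:6](=[O+:2]/[O-:8])[CH2:3]c2ccccn2)nc1>>c1ccc(C/[C:6]([O:2][OH:8])=[CH:3]/c2ccccn2)nc1`. On the left C6 carries O2, and O2 carries the end oxygen O8, with the formal plus charge on O2 and the formal minus charge on O8. C6 has two further groups on it: C3, a methylene carbon bearing a pyridine ring, and a second methylene carbon bearing its own pyridine ring. H3 is one of the two hydrogens on C3, so the reacting hydrogen sits right next to the carbon that holds the oxygens. On the right the former H3 stands on O8. The step drawn here, read from left to right, is a 1,4-shift of a hydrogen from the syn alkyl group of a carbonyl oxide to its end oxygen.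

Reading the two sides against each other, the H3-C3 bond breaks and the H3-O8 bond forms. C3-C6 rises to a double bond and C6-O2 drops to a single bond. The second methylene group and both pyridine rings are drawn alike on both sides.

The saddle point and the minima on both sides were optimised at B3LYP-D3(BJ)/def2-SVP in the gas phase; every other level here is a single point on those structures. What does it cost to carry H3 across to O8 at the level of the optimisation? What is the reaction energy there? And what does each other level give for the same structures, and how far is each number from the first one?

Barriers are counted from the reactant at its lowest located minimum; unless something else is named they are given in electronic energy, in the gas phase, at B3LYP-D3(BJ)/def2-SVP. The calculation finds a barrier in electronic energy above the reactant at its lowest located minimum at B3LYP-D3(BJ)/def2-SVP in the gas phase that comes to 19.0 kcal/mol. The step as a whole carries a -24.7 kcal/mol reaction energy in electronic energy between the separate, relaxed molecules of the two sides at B3LYP-D3(BJ)/def2-SVP in the gas phase.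

Basis sets next, on the same structures. One single point gives a barrier in electronic energy above the reactant at its lowest located minimum at B3LYP-D3(BJ)/6-31G(d)//B3LYP-D3(BJ)/def2-SVP in the gas phase that comes to 21.7 kcal/mol. Beside it stands a -20.4 kcal/mol reaction energy in electronic energy between the separate, relaxed molecules of the two sides at B3LYP-D3(BJ)/6-31G(d)//B3LYP-D3(BJ)/def2-SVP in the gas phase. Set against B3LYP-D3(BJ)/def2-SVP, B3LYP-D3(BJ)/6-31G(d)//B3LYP-D3(BJ)/def2-SVP raises the barrier, counted from the reactant at its lowest located minimum, by 2.7 kcal/mol, both in electronic energy in the gas phase.

Then comes a barrier in electronic energy above the reactant at its lowest located minimum at B3LYP-D3(BJ)/def2-TZVP//B3LYP-D3(BJ)/def2-SVP in the gas phase that comes to 20.9 kcal/mol. With it goes a -21.6 kcal/mol reaction energy in electronic energy between the separate, relaxed molecules of the two sides at B3LYP-D3(BJ)/def2-TZVP//B3LYP-D3(BJ)/def2-SVP in the gas phase. Set against B3LYP-D3(BJ)/def2-SVP, B3LYP-D3(BJ)/def2-TZVP//B3LYP-D3(BJ)/def2-SVP raises the barrier, counted from the reactant at its lowest located minimum, by 1.9 kcal/mol, both in electronic energy in the gas phase.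

That leaves three levels, each under another method name. The next single point has a barrier in electronic energy above the reactant at its lowest located minimum at PBE0-D3(BJ)/def2-SVP//B3LYP-D3(BJ)/def2-SVP in the gas phase that comes to 17.4 kcal/mol. Its partner on the energy of the step is a -25.0 kcal/mol reaction energy in electronic energy between the separate, relaxed molecules of the two sides at PBE0-D3(BJ)/def2-SVP//B3LYP-D3(BJ)/def2-SVP in the gas phase. Set against B3LYP-D3(BJ)/def2-SVP, PBE0-D3(BJ)/def2-SVP//B3LYP-D3(BJ)/def2-SVP lowers the barrier, counted from the reactant at its lowest located minimum, by 1.6 kcal/mol, both in electronic energy in the gas phase.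

Now the calculation yields a barrier in electronic energy above the reactant at its lowest located minimum at M06-2X/6-311+G(d,p)//B3LYP-D3(BJ)/def2-SVP in the gas phase that comes to 21.6 kcal/mol. Next to that goes a -24.2 kcal/mol reaction energy in electronic energy between the separate, relaxed molecules of the two sides at M06-2X/6-311+G(d,p)//B3LYP-D3(BJ)/def2-SVP in the gas phase. Set against B3LYP-D3(BJ)/def2-SVP, M06-2X/6-311+G(d,p)//B3LYP-D3(BJ)/def2-SVP raises the barrier, counted from the reactant at its lowest located minimum, by 2.6 kcal/mol, both in electronic energy in the gas phase.

The last single point comes out with a barrier in electronic energy above the reactant at its lowest located minimum at ωB97X-D/def2-TZVP//B3LYP-D3(BJ)/def2-SVP in the gas phase that comes to 21.6 kcal/mol. For the two sides it has a -20.4 kcal/mol reaction energy in electronic energy between the separate, relaxed molecules of the two sides at ωB97X-D/def2-TZVP//B3LYP-D3(BJ)/def2-SVP in the gas phase. Set against B3LYP-D3(BJ)/def2-SVP, ωB97X-D/def2-TZVP//B3LYP-D3(BJ)/def2-SVP raises the barrier, counted from the reactant at its lowest located minimum, by 2.6 kcal/mol, both in electronic energy in the gas phase.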